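Look at the bonds that have to change in this step: `CC(C)O[C:7]1=[C:9](Cl)[C@H:1]2CC[C@@H:5]1[C:8]2=[O:3]>>CC(C)O[C:7]1=[CH:5]CC[CH:1]=[C:9]1Cl.[C-:8]#[O+:3]`. Two bonds break, C1-C8 and C5-C8. C1-C9 rises to a double bond, C7-C5 rises to a double bond, and C9-C7 drops to a single bond. C8-O3, drawn double on the left, is drawn triple on the right. Does any bond form between atoms that were unbonded? None does, as drawn. The step drawn here, read from left to right, is a cheletropic loss of carbon monoxide from a cyclic ketone to a diene.

What do you see in the structures? C8 is the carbonyl carbon of a one-atom bridge between C1 and C5. Count the ring that remains: C1, C9, C7, C5 and two methylene carbons make six atoms. Where do the substituents go? The chlorine stays on C9, and the isopropoxy group stays on C7.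

The saddle point and the minima on both sides were optimised at B3LYP-D3(BJ)/def2-SVP, and each other level here is a single point on those geometries. So two questions are open. How high is the barrier for this step, and how far does that number differ from level to level?

Start at the geometry's own level. For the record of this text, unless something else is named, an energy here is an electronic energy at B3LYP-D3(BJ)/def2-SVP in the gas phase, and a barrier is counted from the reactant at its lowest located minimum. The calculation finds a barrier in electronic energy above the reactant at its lowest located minimum at B3LYP-D3(BJ)/def2-SVP in the gas phase that comes to 36.0 kcal/mol. Across the whole step, it has a reaction energy in electronic energy between the separate, relaxed molecules of the two sides at B3LYP-D3(BJ)/def2-SVP in the gas phase that comes to 11.8 kcal/mol.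

What happens at PBE0-D3(BJ)/def2-TZVP? The single points give a barrier in electronic energy above the reactant at its lowest located minimum at PBE0-D3(BJ)/def2-TZVP//B3LYP-D3(BJ)/def2-SVP in the gas phase that comes to 39.2 kcal/mol. Going from B3LYP-D3(BJ)/def2-SVP to PBE0-D3(BJ)/def2-TZVP//B3LYP-D3(BJ)/def2-SVP, in electronic energy in the gas phase, raises the barrier, counted from the reactant at its lowest located minimum, by 3.2 kcal/mol. The two sides of the arrow then stand at a reaction energy in electronic energy between the separate, relaxed molecules of the two sides at PBE0-D3(BJ)/def2-TZVP//B3LYP-D3(BJ)/def2-SVP in the gas phase that comes to 17.1 kcal/mol.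

Now take ωB97M-V/def2-TZVP. On the same structures, you get a barrier in electronic energy above the reactant at its lowest located minimum at ωB97M-V/def2-TZVP//B3LYP-D3(BJ)/def2-SVP in the gas phase that comes to 38.5 kcal/mol. Going from B3LYP-D3(BJ)/def2-SVP to ωB97M-V/def2-TZVP//B3LYP-D3(BJ)/def2-SVP, in electronic energy in the gas phase, raises the barrier, counted from the reactant at its lowest located minimum, by 2.5 kcal/mol. For the two sides of the arrow, this calculation has a reaction energy in electronic energy between the separate, relaxed molecules of the two sides at ωB97M-V/def2-TZVP//B3LYP-D3(BJ)/def2-SVP in the gas phase that comes to 7.4 kcal/mol.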